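`Cl/[CH:6]=[CH:4]/[CH:9]=[CH2:1].CO[C:5]1=[CH:2]CCC1=O`

Six atoms make up the ring in which the bonds change: C1, C9, C4 and C6 of the chlorodiene `[CH2:1]=[CH:9]/[CH:4]=[CH:6]/Cl`, and C2 and C5 of the methoxy enone `CO[C:5]1=[CH:2]CCC1=O`. In the drawn structures C1-C2 forms and C6-C5 forms. C1-C9, C4-C6 and C2-C5 each drop to a single bond, while C9-C4 rises to a double bond. The product `CO[C@:5]12C(=O)CC[C@H:2]1[CH2:1][CH:9]=[CH:4][C@@H:6]2Cl` carries the chlorine on C6 and the methoxy group on C5, and the saddle point treated here is the exo one. How high is this saddle point, and what does the answer depend on?

A convention comes before any figure: barriers are counted from the separated molecules; unless something else is named they are given in electronic energy, in the gas phase, at ωB97M-V/def2-TZVP//B3LYP-D3(BJ)/def2-SVP. In that convention the computed result is a 20.5 kcal/mol barrier in electronic energy above the separated molecules at ωB97M-V/def2-TZVP//B3LYP-D3(BJ)/def2-SVP in the gas phase.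

The kind of energy is the next thing to vary. With the vibrational ground state included, the calculation yields a 22.3 kcal/mol barrier in electronic energy with zero-point energy above the separated molecules at ωB97M-V/def2-TZVP//B3LYP-D3(BJ)/def2-SVP in the gas phase. The enthalpy of activation is the difference in heat content between the saddle point and its reference state, thermal terms included. For this step it appears as a 21.5 kcal/mol barrier in enthalpy above the separated molecules at ωB97M-V/def2-TZVP//B3LYP-D3(BJ)/def2-SVP in the gas phase. What becomes of the figure in free energy? The harmonic treatment leads to a 36.2 kcal/mol barrier in free energy (harmonic, 1 atm) above the separated molecules at ωB97M-V/def2-TZVP//B3LYP-D3(BJ)/def2-SVP in the gas phase. On the geometry level itself, going from electronic energy to free energy (harmonic, 1 atm) at B3LYP-D3(BJ)/def2-SVP in the gas phase raises the barrier, counted from the separated molecules, by 15.7 kcal/mol. How are the softest vibrations to be handled? With the alternative treatment the same saddle point stands at a 36.6 kcal/mol barrier in free energy (low modes after Grimme, 1 atm) above the separated molecules at ωB97M-V/def2-TZVP//B3LYP-D3(BJ)/def2-SVP in the gas phase. Which standard state is meant? Changing it alone turns the latter value into a 34.7 kcal/mol barrier in free energy (low modes after Grimme, 1 M) above the separated molecules at ωB97M-V/def2-TZVP//B3LYP-D3(BJ)/def2-SVP in the gas phase.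

The remaining question is from where the count starts. The two molecules form a complex on the way to the saddle point, and this complex is a second possible zero. Taken from it, the calculation finds a 20.7 kcal/mol barrier in electronic energy above the complex of the two partners at ωB97M-V/def2-TZVP//B3LYP-D3(BJ)/def2-SVP in the gas phase. In free energy the same zero corresponds to a 24.3 kcal/mol barrier in free energy (low modes after Grimme, 1 M) above the complex of the two partners at ωB97M-V/def2-TZVP//B3LYP-D3(BJ)/def2-SVP in the gas phase. For the level of the geometry optimisation, counted from the complex of the two partners the barrier in electronic energy at B3LYP-D3(BJ)/def2-SVP in the gas phase is 3.5 kcal/mol higher than counted from the separated molecules. Keep basis-set superposition in mind: with a double-zeta basis, partners that sit close use each other's basis functions, so the complex and the saddle point both come out a few kcal/mol too low relative to the separated molecules.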